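The step `CC[c:7]1o[cH:2][cH:5][cH:6]1.FC[CH:4]=[O:1]>>CC[C@@:7]12O[C@@H:2]([CH:5]=[CH:6]1)[O:1][C@H:4]2CF` has two bonds to make, C7-C4 and C2-O1, and none is drawn as breaking outright. On the left, C7 is the ring carbon that bears the ethyl group, and C2, which carries hydrogen, is the other carbon bound to the ring oxygen. C4 is the aldehyde carbon, with the fluoromethyl group on it, and O1 is its oxygen. The new bond C7-C4 therefore joins the substituted ring carbon to the aldehyde carbon, and the new bond C2-O1 joins the unsubstituted ring carbon to the aldehyde oxygen. C4-O1 drops to a single bond. In the ring, C7-C6 and C5-C2 drop to single bonds, and C6-C5 rises to a double bond. On the right, C7 and C2 stay linked through the old ring oxygen, through C6 and C5, and now also through C4 and O1. The step drawn here, read from left to right, is a hetero-Diels-Alder reaction of a diene with a heterodienophile.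

At the saddle point the reacting atoms C7, C6, C5, C2, O1 and C4 form a ring of six atoms, and the shape is endo. The saddle point and the minima on both sides were optimised at B3LYP-D3(BJ)/def2-SVP, and every other level named below is a single point on those geometries. How high does the saddle point lie above the separated molecules at each level? How far apart do those numbers stand? And what energy separates the two sides of the step at each level?

Here the level is B3LYP-D3(BJ)/def2-SVP in the gas phase, energies are told in electronic energy and a barrier is measured from the separated molecules, save where something else is named. The single points are taken one functional after another, and within each functional one basis set after another. To start, going from B3LYP-D3(BJ)/def2-SVP to M06-2X/6-311+G(d,p)//B3LYP-D3(BJ)/def2-SVP, in electronic energy in the gas phase, raises the barrier, counted from the separated molecules, by 2.0 kcal/mol. With the second basis set, going from B3LYP-D3(BJ)/def2-SVP to M06-2X/def2-TZVP//B3LYP-D3(BJ)/def2-SVP, in electronic energy in the gas phase, raises the barrier, counted from the separated molecules, by 3.6 kcal/mol. The next functional also comes with two basis sets: going from B3LYP-D3(BJ)/def2-SVP to ωB97X-D/6-311+G(d,p)//B3LYP-D3(BJ)/def2-SVP, in electronic energy in the gas phase, raises the barrier, counted from the separated molecules, by 3.7 kcal/mol, and going from B3LYP-D3(BJ)/def2-SVP to ωB97X-D/def2-SVP//B3LYP-D3(BJ)/def2-SVP, in electronic energy in the gas phase, raises the barrier, counted from the separated molecules, by 1.4 kcal/mol. The last single point stands alone: going from B3LYP-D3(BJ)/def2-SVP to PBE0-D3(BJ)/def2-SVP//B3LYP-D3(BJ)/def2-SVP, in electronic energy in the gas phase, lowers the barrier, counted from the separated molecules, by 3.5 kcal/mol.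

Now the barriers themselves, in that order. The calculation starts from a 17.6 kcal/mol barrier above the separated molecules, in electronic energy at B3LYP-D3(BJ)/def2-SVP in the gas phase. The first two single points yield a 19.6 kcal/mol barrier above the separated molecules, in electronic energy at M06-2X/6-311+G(d,p)//B3LYP-D3(BJ)/def2-SVP in the gas phase and a 21.2 kcal/mol barrier above the separated molecules, in electronic energy at M06-2X/def2-TZVP//B3LYP-D3(BJ)/def2-SVP in the gas phase. Next stand a 21.3 kcal/mol barrier above the separated molecules, in electronic energy at ωB97X-D/6-311+G(d,p)//B3LYP-D3(BJ)/def2-SVP in the gas phase and a 19.0 kcal/mol barrier above the separated molecules, in electronic energy at ωB97X-D/def2-SVP//B3LYP-D3(BJ)/def2-SVP in the gas phase. The last single point gives a 14.1 kcal/mol barrier above the separated molecules, in electronic energy at PBE0-D3(BJ)/def2-SVP//B3LYP-D3(BJ)/def2-SVP in the gas phase.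

The two ends of the path remain. For the optimised minima the calculation has a reaction energy that comes to 1.3 kcal/mol between the separate, relaxed molecules of the two sides, in electronic energy at B3LYP-D3(BJ)/def2-SVP in the gas phase. The first two single points yield a reaction energy that comes to -1.7 kcal/mol between the separate, relaxed molecules of the two sides, in electronic energy at M06-2X/6-311+G(d,p)//B3LYP-D3(BJ)/def2-SVP in the gas phase and a reaction energy that comes to -0.3 kcal/mol between the separate, relaxed molecules of the two sides, in electronic energy at M06-2X/def2-TZVP//B3LYP-D3(BJ)/def2-SVP in the gas phase. Next stand a reaction energy that comes to 0.6 kcal/mol between the separate, relaxed molecules of the two sides, in electronic energy at ωB97X-D/6-311+G(d,p)//B3LYP-D3(BJ)/def2-SVP in the gas phase and a reaction energy that comes to -2.7 kcal/mol between the separate, relaxed molecules of the two sides, in electronic energy at ωB97X-D/def2-SVP//B3LYP-D3(BJ)/def2-SVP in the gas phase. The last single point gives a reaction energy that comes to -6.2 kcal/mol between the separate, relaxed molecules of the two sides, in electronic energy at PBE0-D3(BJ)/def2-SVP//B3LYP-D3(BJ)/def2-SVP in the gas phase.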